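The reactant `CNC(=O)[C@@H]1C[C@H:2]2[CH:7]=[N:6][C@:3]1(C)[N:1]=[N:4]2` carries a methyl group on C3 and a hydrogen on C2, and the ring carbon bonded to C3 bears a methylamide group. The product side holds `CNC(=O)[C@@H]1C[CH:2]=[CH:7][N:6]=[C:3]1C` and `[N:4]#[N:1]`. As drawn, from left to right, this step is a retro-Diels-Alder loss of dinitrogen from the bicyclic adduct of an azine and an alkene. C2 and C3 are the bridgeheads of the reactant, and three bridges of two atoms each link them. One bridge consists of N1 and N4, joined by a double bond, with N1 on C3 and N4 on C2. The second consists of C7 and N6, also joined by a double bond, with C7 on C2 and N6 on C3; C7 carries one hydrogen. The third is all carbon: a methylene group on C2 and the amide-bearing carbon on C3. N1 and N4 carry no other substituent. The organic product is a six-membered ring of five carbons and one nitrogen, N6, and the other product is dinitrogen, made of N1 and N4. C3-N1 breaks and N4-C2 breaks. C2-C7 rises to a double bond, C3-N6 rises to a double bond, and C7-N6 drops to a single bond. N1-N4 rises to a triple bond. C2 and C3 bear stereo marks in the reactant and none in the ring product. Each reaction energy is taken between the separate, relaxed molecules of the two sides; the comparison is of electronic energies in the gas phase; both levels are run on one set of geometries, from B3LYP-D3(BJ)/def2-SVP. At M06-2X/def2-TZVP this step's reaction energy is -37.7 kcal/mol; at ωB97M-V/def2-TZVP it is -35.5 kcal/mol: the reaction energy shifts by +2.2 kcal/mol. Among the 538 steps counted for this class, the same change of level shifts the reaction energy by +2.1 kcal/mol in the median, by +1.8 kcal/mol to +2.5 kcal/mol in eight of ten; this step is among those counted and lies inside that span. As to a further step of the class, the class's rule gives that step's reaction energy at ωB97M-V/def2-TZVP as the one at M06-2X/def2-TZVP plus 2.1 kcal/mol, give or take 0.4 kcal/mol (how far that span reaches from its median); the margin is on the shift between the two levels alone, not on how accurate either level is. Applied to this step, the rule turns -37.7 kcal/mol into -35.6 kcal/mol (plus 2.1 kcal/mol); the calculation at ωB97M-V/def2-TZVP has -35.5 kcal/mol; the difference, 0.1 kcal/mol, is inside the margin.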